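Start with the bonds you have to make and break in `C1CCC[C:9](=[O+:8][O-:7])CC1.[NH3:2]>>C1CCC[C:9]([O:8][OH:7])([NH2:2])CC1`: C9-N2 and O7-H2 form, and N2-H2 breaks. Take the left side of the arrow atom by atom. In `[O-:7][O+:8]=[C:9]1CCCCCC1` the carbon ring has seven members. One of those ring carbons, C9, is doubly bonded to O8; O8 carries the formal positive charge and is joined to O7, which carries the formal negative charge. The partner is ammonia, `[NH3:2]`, and the atoms to watch there are its nitrogen N2 and H2, one of the three hydrogens on N2. Now the right side. In `[NH2:2][C:9]1([O:8][OH:7])CCCCCC1` C9 carries N2 and O8, O8 is joined to O7, and O7 carries the former H2. The formal charges are gone, and C9-O8 drops to a single bond. So N2 has to reach C9, and H2 has to pass from N2 to O7.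

The step drawn here, read from left to right, is an addition of an N-H bond across a carbonyl oxide.

Two conventions come next, and then we walk the path from the reactant end. The level is B3LYP-D3(BJ)/def2-SVP in the gas phase, the energies are given in electronic energy and a barrier is counted from the complex of the two partners, unless something else is named. The bond orders are of Wiberg's kind, in the IAO basis.

Put your finger on N2 and C9, and on O7 and H2. 3% of the way along the stretch of the path in which the bonds change, the electronic energy at B3LYP-D3(BJ)/def2-SVP in the gas phase lies 5.5 kcal/mol above the complex of the two partners; C9-N2 measures 2.36 Å (bond order 0.14), O7-H2 measures 2.06 Å (0.06), N2-H2 measures 1.03 Å (0.87).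

Where does the transition state lie on this stretch? The transition state is reached at 38% of the stretch of the path in which the bonds change. What does it cost to reach it? The climb comes out as a barrier of 7.4 kcal/mol at B3LYP-D3(BJ)/def2-SVP in the gas phase, in electronic energy, above the complex of the two partners. Beside it stands a barrier of 8.3 kcal/mol at ωB97M-V/def2-TZVP//B3LYP-D3(BJ)/def2-SVP in the gas phase, in electronic energy, above the complex of the two partners.

How far have the bonds moved at this saddle point? At the transition state the three forming and breaking bonds stand, on average, at 21% of their change in bond order; under 40% counts as early and over 60% as late, so it is early; the per cent of the stretch measures something else, the place on the way. Which has come further there, C9-N2 or O7-H2? C9-N2 is further along than O7-H2 at the transition state. And how do C9-N2 and N2-H2 compare? At the transition state, C9-N2 is further along than N2-H2. What about N2-H2 and O7-H2? At the transition state, N2-H2 and O7-H2 are about equally far along.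

Now keep walking, and go back to the same four atoms, N2, C9, O7 and H2. 49% of the way along the stretch of the path in which the bonds change, the electronic energy at B3LYP-D3(BJ)/def2-SVP in the gas phase lies 6.9 kcal/mol above the complex of the two partners; C9-N2 measures 1.92 Å (bond order 0.50), O7-H2 measures 1.67 Å (0.18), N2-H2 measures 1.08 Å (0.73). The path goes on beyond the point at 49% of that stretch: the energy there is still 36.2 kcal/mol above the minimum at the product end of the path. For the step as drawn, the calculation gives a reaction energy of -29.3 kcal/mol at B3LYP-D3(BJ)/def2-SVP in the gas phase, in electronic energy, between the minima at the two ends of the path.

Where on the stretch does each bond reach the midpoint of its change? C9-N2 is half changed at 51% of the stretch of the path in which the bonds change, O7-H2 is half changed at 69% of that stretch and N2-H2 is half changed at 70% of that stretch. And do O7-H2 and N2-H2 change together or one after the other? Along the path O7-H2 and N2-H2 change together.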